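Which bonds have to be made and broken in `COc1ccc([C:5]2=[CH:9][C:3](=O)[C@@H:7]2C)cc1>>COc1ccc(/[C:5]([CH:9]=[C:3]=O)=[CH:7]\C)cc1`? The step drawn here, read from left to right, is an electrocyclic ring opening of a cyclobutenone to a vinylketene. You have one bond to break, C3-C7, and no pair of separate atoms to join. What does the reactant look like? It is a four-membered ring of C5, C9, C3 and C7. C3 is the carbonyl carbon, double-bonded to its oxygen. C9 carries one hydrogen and is double-bonded to C5, which bears a para-methoxyphenyl group. C7 is a stereocentre with a methyl group and one hydrogen on it. What happens to the other bonds in the ring? In the same step, C3-C9 rises to a double bond, C5-C7 rises to a double bond, and C9-C5 drops to a single bond. What do you get? The product is an open chain, and in it C7 is an alkene carbon, no stereocentre any more. Where does that leave C3? You find it at the end of the chain, with one double bond to oxygen and another to C9.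

Every structure stays as optimised in the gas phase; a solvent model changes the energy alone; barriers are told in electronic energy, at B3LYP-D3(BJ)/def2-SVP; each barrier stands above the reactant at its lowest located minimum. For this step a barrier of 25.4 kcal/mol in the gas phase stands beside one of 26.6 kcal/mol in a conductor-like polarizable continuum model of toluene; the shift with the change of medium is +1.2 kcal/mol. Taking the 919 counted steps of the class together, a median shift of +0.8 kcal/mol is found, and a span of +0.3 kcal/mol to +1.1 kcal/mol for eight of ten; this step, itself counted, lies above that span. For a further step that belongs to this class, add 0.8 kcal/mol to the value in the gas phase, and the result estimates that step's barrier in the conductor-like model of toluene, in most cases within 0.5 kcal/mol, the span's greatest distance from the median; the margin speaks of the shift alone and leaves open whether the continuum model is right; more than half of the median shift is margin here (0.5 kcal/mol of 0.8 kcal/mol): the direction carries to a further step, the size much less so. For the step at hand, 25.4 kcal/mol plus 0.8 kcal/mol gives 26.2 kcal/mol; the barrier computed in the conductor-like model of toluene is 26.6 kcal/mol; the two lie 0.4 kcal/mol apart, inside the margin; without the 0.8 kcal/mol of the rule the gap is 1.2 kcal/mol; the margin goes by the span's longer side, so a step past the end that lies nearer the median may still be inside it.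

How often such an estimate holds was counted on some computed cases of the class; for further cases it may hold less often.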